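Bonds to make and break in `C[C:5](=O)[N:6](C)[CH:2](O)[OH:3]>>C/[N:6]=[CH:2]\O.C[C:5](=O)[OH:3]`: C5-O3 has to form, N6-C5 and C2-O3 have to break, and C2-N6 rises to a double bond. A class means here the same pattern of bonds that form, break or change their order, between the same elements; its members are steps of two public data sets, computed anew.

The reactant `C[C:5](=O)[N:6](C)[CH:2](O)[OH:3]` is one neutral molecule, an amide. Its nitrogen N6 carries three groups: a methyl group, the acetyl group through C5, and the carbon C2. C5 bears its methyl group and a carbonyl oxygen, and that carbon-oxygen double bond is drawn on both sides of the arrow. C2 is the carbon with two hydroxyl groups and one hydrogen. One of the hydroxyl oxygens is O3; the other has no label and stays on C2 as drawn. O3 is the atom that changes partner: it starts on C2 and ends on C5, carrying its hydrogen along. The acetyl group changes partner in the opposite sense, leaving N6 for O3. Four atoms take part, C5, O3, C2 and N6, and at the saddle point they form a ring of four atoms. One molecule goes in and two come out, with no formal charge anywhere as drawn. New in `C[C:5](=O)[OH:3]`, acetic acid, is the C5-O3 bond: C5 now bears a methyl group, the carbonyl oxygen and the hydroxyl oxygen O3. New in `C/[N:6]=[CH:2]\O` is the double bond C2-N6: N6 now bears its methyl group and C2, and C2 bears the remaining hydroxyl group and its hydrogen.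

Electronic energies in the gas phase, barriers from the minimum at the reactant end of the path; both levels on geometries from B3LYP-D3(BJ)/def2-SVP. This step's barrier is 53.9 kcal/mol at B3LYP/def2-SVP and 53.6 kcal/mol at B3LYP-D3(BJ)/def2-SVP: it moves by -0.3 kcal/mol. For that change the class's median is -0.3 kcal/mol over 143 steps computed alike; eight of ten lie between -1.0 kcal/mol and +0.3 kcal/mol; this step lies inside that span. A small median move, -0.3 kcal/mol: what counts on a next step of this class computed alike is the allowance, 0.7 kcal/mol around the barrier at B3LYP/def2-SVP with the median added: it held in eight of ten or more of these steps. On this step itself 53.9 kcal/mol with the median added gives 53.6 kcal/mol, 0.0 kcal/mol from the 53.6 kcal/mol at B3LYP-D3(BJ)/def2-SVP: within that allowance; with nothing added the two barriers lie 0.3 kcal/mol apart; this step is one of the 143 steps counted.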